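What sits on the reacting atoms in `CC(C)c1ccc(-[c:2]2[n:9][s:4][c:6](=O)[o:7]2)cc1>>CC(C)c1ccc([C:2]#[N+:9][S-:4])cc1.O=[C:6]=[O:7]`? The ring of the reactant has five members as drawn: C2, N9, S4, C6 and O7. C2 carries a benzene ring with an isopropyl group in the para position, and its ring neighbours are N9 and O7. C6 carries the carbonyl oxygen, and its ring neighbours are S4 and O7. N9 and S4 carry no substituent.

The step drawn here, read from left to right, is a loss of carbon dioxide from a 1,3,4-oxathiazol-2-one to a nitrile sulfide.

Two bonds must break for the two products to part: C2-O7 and S4-C6. C6-O7 rises to a double bond. On the right, C2-N9 is drawn as a triple bond, with a positive formal charge on N9 and a negative one on S4.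

What has to be known about this step? How high the saddle point lies, and how far apart in energy the two sides stand. Yet a barrier is always a barrier at some level, which raises the next question: at which? The saddle point and the minima on both sides were optimised at B3LYP-D3(BJ)/def2-SVP, and every other level here is a single point on those structures. How far does the number differ from level to level, and in which direction?

What follows is electronic energy at B3LYP-D3(BJ)/def2-SVP in the gas phase wherever nothing else is named, with each barrier counted from the reactant at its lowest located minimum. The climb to the saddle point comes out as a 33.5 kcal/mol barrier in electronic energy above the reactant at its lowest located minimum at B3LYP-D3(BJ)/def2-SVP in the gas phase. Between the two sides, the calculation places a 14.5 kcal/mol reaction energy in electronic energy between the separate, relaxed molecules of the two sides at B3LYP-D3(BJ)/def2-SVP in the gas phase.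

What does a second basis set do to these numbers? The single points at B3LYP-D3(BJ)/6-31G(d) bring a 33.9 kcal/mol barrier in electronic energy above the reactant at its lowest located minimum at B3LYP-D3(BJ)/6-31G(d)//B3LYP-D3(BJ)/def2-SVP in the gas phase. For the two sides they bring a 15.0 kcal/mol reaction energy in electronic energy between the separate, relaxed molecules of the two sides at B3LYP-D3(BJ)/6-31G(d)//B3LYP-D3(BJ)/def2-SVP in the gas phase. Set against B3LYP-D3(BJ)/def2-SVP, B3LYP-D3(BJ)/6-31G(d)//B3LYP-D3(BJ)/def2-SVP moves the barrier, counted from the reactant at its lowest located minimum, by 0.4 kcal/mol, which counts as about the same, both in electronic energy in the gas phase.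

And what happens when functional and basis set both change? The climb now comes out as a 41.0 kcal/mol barrier in electronic energy above the reactant at its lowest located minimum at ωB97M-V/def2-TZVP//B3LYP-D3(BJ)/def2-SVP in the gas phase. The two sides stand apart by a 21.7 kcal/mol reaction energy in electronic energy between the separate, relaxed molecules of the two sides at ωB97M-V/def2-TZVP//B3LYP-D3(BJ)/def2-SVP in the gas phase. Set against B3LYP-D3(BJ)/def2-SVP, ωB97M-V/def2-TZVP//B3LYP-D3(BJ)/def2-SVP raises the barrier, counted from the reactant at its lowest located minimum, by 7.5 kcal/mol, both in electronic energy in the gas phase.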